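`CC[C:2]1=[CH:6][CH2:8][S:5](=O)(=O)[C@@H:4]1c1ccccc1>>CC/[C:2]([CH:6]=[CH2:8])=[CH:4]/c1ccccc1.O=[S:5]=O`

`O=[S:5]1(=O)[CH2:8][CH:6]=[C:2](c2ncco2)[C@@H:4]1c1ccccc1>>O=[S:5]=O.c1ccc(/[CH:4]=[C:2](/c2ncco2)[CH:6]=[CH2:8])cc1`

The two reactions drawn here belong to one class: read from left to right, each is a cheletropic loss of sulfur dioxide from a 3-sulfolene to a diene.

Both the ethyl member and the oxazol-2-yl member start from the same skeleton, a five-membered ring of C2, C6, C8, S5 and C4 in which the sulfur atom S5 bears two oxo oxygens. In both, C2 and C6 are joined by the ring double bond, C8 is a methylene carbon between C6 and S5, and C4 is a stereocentre bearing one hydrogen and a phenyl group and bonded to S5 and C2. The bond changes are the same in both members: C8-S5 breaks and C4-S5 breaks, the ring opens, and S5 leaves with its two oxygens. In the carbon chain that remains, C2-C4 rises to a double bond, C6-C2 drops to a single bond and C8-C6 rises to a double bond. The one group that is changed stands on C2: an ethyl group in the ethyl member and, in the oxazol-2-yl member, a five-membered ring with one nitrogen and one oxygen, attached through the carbon between those two atoms. No bond to C2 forms or breaks; its bonds to C4 and C6 change order, and it stands one bond from C4, which parts from S5. The products are sulfur dioxide and an open-chain conjugated diene with a terminal methylene at C8, the phenyl group on C4 and the changed group on C2.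

Each structure is the one optimised in the gas phase, with the solvent model added by a single-point calculation; gaps of 1.0 kcal/mol or less are left uncalled; either member's barrier starts from the reactant at its lowest located minimum; all barriers here are electronic energies from one level, B3LYP-D3(BJ)/def2-SVP. In the gas phase, the ethyl member has a barrier of 20.7 kcal/mol and the oxazol-2-yl member one of 19.1 kcal/mol; between the two lies a gap of 1.6 kcal/mol, the oxazol-2-yl member being the lower. The ethyl member comes to a barrier of 21.6 kcal/mol in a conductor-like polarizable continuum model of toluene, the oxazol-2-yl member to one of 20.7 kcal/mol; the gap, 0.9 kcal/mol, is too close to call. Going from the gas phase to the conductor-like model of toluene, the barrier of the ethyl member moves by +0.9 kcal/mol, that of the oxazol-2-yl member by +1.6 kcal/mol; taken as the oxazol-2-yl member's barrier less the ethyl member's, the gap is -1.6 kcal/mol in the gas phase and -0.9 kcal/mol in the conductor-like model of toluene, a move of 0.7 kcal/mol. Among 397 counted pairs that 293 reactions of the class form, barriers move by 0.6 kcal/mol in the median, gaps by 0.4 kcal/mol, each taken without its sign; in eight of ten pairs the gap moves by 0.8 kcal/mol at most; 225 of the pairs have a gap that is called in the gas phase: in the conductor-like model of toluene the order is kept in 197 of these, turned round in none and too close to call in 28; the count takes in this pair too. Turning to a further pair of the class, the gap in the gas phase stands for the gap in the conductor-like model of toluene, give or take 0.8 kcal/mol in eight cases of ten; a barrier by itself moves by 0.6 kcal/mol in the median, more than a gap (0.4 kcal/mol) but less than twice as far; how true the continuum model is lies outside these numbers. This pair's own move of the gap, 0.7 kcal/mol, lies within the 0.8 kcal/mol that covers eight cases of ten; the pair's order, called in the gas phase, comes too close to call in the conductor-like model of toluene.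

How often such an estimate holds was counted on some computed cases of the class; for further cases it may hold less often.

The gas-phase barriers are better taken from ωB97M-V/def2-TZVP, which on the same geometries gives 36.4 kcal/mol for the ethyl member and 34.0 kcal/mol for the oxazol-2-yl member.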